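The forecaster saw only the structures, the bonds that change, the level and the medium; it saw no number of the calculation. The reaction as drawn is `C1[C@H]2[C@H](CC[N:4]2[C@H]2CCC[C@@H](NC(c3[nH]c4c(ccc(c4c3)F)C)=O)C2)N(C(C)=O)C1.Fc1ccc(cc1)[CH2:7][Br:2]>>CC(=O)N1CC[C@H]2[C@@H]1CC[N@+:4]2([C@H]1CCC[C@@H](NC(=O)c2cc3c(F)ccc(C)c3[nH]2)C1)[CH2:7]c1ccc(F)cc1.[Br-:2]`. The drawing shows a halide displacement at carbon by a tertiary amine. On the left, N4 is a ring nitrogen bearing three carbons, one of which belongs to the cyclohexane ring, and C7 is the methylene carbon between Br2 and the fluorinated ring. On the right, N4 carries a formal positive charge and a fourth carbon, C7, while Br2 stands alone as bromide. N4-C7 forms and C7-Br2 breaks.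

The forecaster reasoned that two neutral molecules would become an ammonium cation and a bromide anion, with nothing to ease the growing separation of charge. It expected this to make the barrier costly. The forecaster thought that conjugation with the ring would activate the benzylic carbon. Bromide was expected to be a good leaving group. The forecaster argued that the groups around N4 would pull the other way and raise the barrier, and that they would keep the forming bond long. The forecaster thought the amide and indole hydrogens might reach the departing bromine, but it judged that this should lower the barrier only slightly. Both partial bonds were expected to be long at the saddle point, since the forecaster thought a benzylic centre would favour a loose structure.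

The source of energies and coordinates is OrbMol v2, which is a neural network potential. Barriers count from the complex of the two partners, as gas-phase electronic energy, where nothing else is named. GFN2-xTB supplied the Wiberg bond orders and the charges.

How high does the barrier stand? The calculation arrives at a barrier of 28.9 kcal/mol. The blind forecast of 21.0 kcal/mol for the barrier turned out 7.9 kcal/mol too low. The barrier is that of one initial conformer.

Next comes the new bond, where the optimised structures show N4-C7 measuring 1.54 Å at the product end of the path, against N4-C7 measuring 1.99 Å in the transition state. The guess of 2.12 Å for N4-C7 turned out 0.13 Å too long. The saddle point carries a bond order of 0.36 for N4-C7. Its three reacting atoms span an angle N4-C7-Br2 of 155° in the transition structure.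

The bromine side remains. Here the saddle point has a bond order of 0.43 for C7-Br2 at the transition state. The geometries on this side give C7-Br2 measuring 1.96 Å at the path's start, against C7-Br2 measuring 2.61 Å in the transition state. The guess of 2.55 Å for C7-Br2 proved 0.06 Å too short. The potential imitates ωB97M-V with def2-TZVPD.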